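`COc1ccc[c:4]([N:7]=[N+:6]=[N-:5])[n:9]1`

The reactant is built on a six-membered ring with a single ring nitrogen. That nitrogen is N9. One neighbour of N9 in the ring is C4, and C4 carries the azide group through N7; the chain runs on through N6, which bears a formal positive charge, to N5, which bears a formal negative charge. The other neighbour of N9 in the ring carries the methoxy group, so both carbons next to N9 are substituted. The three remaining ring carbons each hold a hydrogen. The reaction as drawn is `COc1ccc[c:4]([N:7]=[N+:6]=[N-:5])[n:9]1>>COc1ccc[c:4]2[n:7][n:6][n:5][n:9]12`.

As drawn, from left to right, this step is an azide-tetrazole ring closure.

The drawing shows one new bond, N9-N5. The product has a five-membered ring of four nitrogens and one carbon, fused to the six-membered ring. C4 and N9 are the atoms that the two rings share, and the formal charges of the azide chain are gone from the drawing.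

The atoms to watch are N9 and N5, and the energy beside them. What follows is electronic energy at B3LYP-D3(BJ)/def2-SVP in the gas phase, with each barrier counted from the minimum at the reactant end of the path, wherever nothing else is named. Bond orders are Wiberg bond orders in the IAO basis.

How far apart do N9 and N5 stand at the middle of the stretch in which the bonds change, and what height has the energy reached there? Once 50% of the stretch of the path in which the bonds change lies behind, the electronic energy at B3LYP-D3(BJ)/def2-SVP in the gas phase has come to 23.5 kcal/mol above the minimum at the reactant end of the path; N9-N5 measures 1.94 Å (bond order 0.47).

Where does the transition state lie? The transition state is reached at 54% of the stretch of the path in which the bonds change.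

How high is it? The calculation gives a barrier of 23.6 kcal/mol in electronic energy above the minimum at the reactant end of the path at B3LYP-D3(BJ)/def2-SVP in the gas phase, and beside it stands a barrier of 22.7 kcal/mol in electronic energy above the minimum at the reactant end of the path at ωB97M-V/def2-TZVP//B3LYP-D3(BJ)/def2-SVP in the gas phase.

How far has the forming bond come at the transition state? At the transition state the forming bond stands at 44% of its change in bond order; under 40% counts as early and over 60% as late, so it is central; the per cent of the stretch measures something else, the place on the way. The path runs in one stage.

Where on the path does N9-N5 reach the midpoint of its change? N9-N5 is half changed at 59% of the stretch of the path in which the bonds change.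

How long is N9-N5 at the next point worth a look, and what order does it carry there? Once 97% of the stretch of the path in which the bonds change lies behind, the electronic energy at B3LYP-D3(BJ)/def2-SVP in the gas phase has come to 13.6 kcal/mol above the minimum at the reactant end of the path; N9-N5 measures 1.43 Å (bond order 1.08).

From the point at 97% of that stretch the energy has 3.1 kcal/mol yet to fall to the minimum at the product end of the path. For the step as a whole, the calculation arrives at a 10.5 kcal/mol reaction energy in electronic energy between the minima at the two ends of the path at B3LYP-D3(BJ)/def2-SVP in the gas phase.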